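The forecaster thought first of a divalent carbon that should want two new bonds. I keep that thought and lay out the structures before I go on.

The reactants are `O=C=N[C-:4]=[NH2+:2]` and `C[O:3][CH:8](C)[CH3:7]`. The products are `C[CH:8]=[CH2:7]` and `C[O:3][CH:4](N=C=O)[NH2:2]`. In the reactant C4 carries the amino nitrogen N2 and the isocyanato group. H7 sits on C7. O3 sits on C8. In the product H7 and O3 are both on C4. I commit to the bond list. C4-H7 forms. C4-O3 forms. C7-H7 breaks. C8-O3 breaks. What remains of the ether carbons is propene. At the saddle point the reacting atoms make a ring of five atoms.

Now the forecast, step by step. The forecaster reasoned that the step should release a good deal of energy, since a divalent carbon becomes a saturated one with two new single bonds. It reasoned that making the alkene would cost little against that. From this the forecaster concluded that the transition state should be early.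

On the barrier the forecaster argued the other way. It reasoned that the amino lone pair would feed the empty orbital on C4, so the ether oxygen would find a poor acceptor. It thought that the lone pair on C4 would have to pull a hydrogen from an unactivated carbon. It expected a strong carbon-oxygen bond to break in the same event. The forecaster assumed that attraction between the two molecules would take something off the height.

On the lengths, the forecaster pictured C8-O3 as markedly stretched, with positive character on C8 that the methyl group should help to carry. It expected H7 to sit roughly between its two carbons, with C4-H7 still longer than a finished bond.

That is the forecast. I turn to the calculation.

The RGD1 data set gives the saddle point and the energies: electronic energies at B3LYP-D3/TZVP in the gas phase, each side as the set optimised it, each molecule on its own. Ours, on the set's geometries, are the bond orders (Wiberg, IAO basis) and the IAO charges, at B3LYP-D3(BJ)/def2-SVP. The set assigned the saddle point to this reaction with a trained classifier, and it reports no path followed from it at a DFT level.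

I take the hydrogen contact at once. The optimised saddle point has C4-H7 measuring 1.77 Å at the transition state. The forecast of 1.45 Å for C4-H7 was 0.32 Å too short. Its partner is the old bond to carbon, and the structure shows C7-H7 measuring 1.18 Å.

Next the ether bond. The geometry has C8-O3 measuring 1.81 Å. On that distance, the forecast of 2.00 Å for C8-O3 was 0.19 Å too long. The new bond from oxygen to the carbene carbon appears as C4-O3 measuring 1.52 Å.

How far has each bond come? For the two bonds at oxygen: C4-O3 stands at 84% of its change in bond order, and C8-O3 stands at 46% of its change in bond order. For the two bonds at hydrogen: C4-H7 stands at 24% of its change in bond order, and C7-H7 stands at 27% of its change in bond order. I note one comparison and move on: C4-O3 is further along than C4-H7 at the transition state. On average the four forming and breaking bonds stand at 46% of their change in bond order at the transition state. As to where the saddle point lies, the blind forecast that the transition state would be early does not hold: the saddle point is central.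

Energies last. The data set's two sides differ by a -17.8 kcal/mol reaction energy. The way back has a 64.9 kcal/mol reverse barrier above the separate products. In the forward direction the calculation finds a barrier above the separate reactants that comes to 47.0 kcal/mol. Against this height, the blind forecast of 30.0 kcal/mol for the barrier was 17.0 kcal/mol too low.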